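`CC(=O)[CH:5]=[N+:8]=[N-:6].CC(=O)N(C)C[C:1]#[CH:7]`

Five atoms make up the ring in which the bonds change at the transition state: C5, N8, N6, C1 and C7. The step as drawn is `CC(=O)[CH:5]=[N+:8]=[N-:6].CC(=O)N(C)C[C:1]#[CH:7]>>CC(=O)N(C)C[C:1]1=[CH:7][C@H:5](C(C)=O)[N:8]=[N:6]1`.

What do the drawn structures say about these five atoms? In the diazo compound, C5 bears a hydrogen and an acetyl group, N8 carries the positive formal charge, and N6 carries the negative one. In the alkyne, C7 bears a hydrogen, and C1 bears a methylene group attached to the nitrogen of an amide.

Which bonds change? Two bonds form: C5-C7 and N6-C1. C5-N8 drops to a single bond. C7-C1 is a triple bond in the alkyne and a double bond in the product.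

The step drawn here, read from left to right, is a 1,3-dipolar cycloaddition of a diazo compound to an alkyne.

What shape does the saddle point take? It is s-trans: the carbonyl group on C5 has its oxygen on the side of its bond to C5 away from the double bond C5-N8. The saddle point and the minima on both sides were optimised at B3LYP-D3(BJ)/def2-SVP.

How high is the barrier, and what do other levels give on those structures? The level is B3LYP-D3(BJ)/def2-SVP in the gas phase, the energies are given in electronic energy and a barrier is counted from the separated molecules, unless something else is named. The calculation finds a barrier of 13.3 kcal/mol above the separated molecules, in electronic energy at B3LYP-D3(BJ)/def2-SVP in the gas phase. A single point with another basis set brings a barrier of 11.5 kcal/mol above the separated molecules, in electronic energy at B3LYP-D3(BJ)/6-31G(d)//B3LYP-D3(BJ)/def2-SVP in the gas phase. A single point with another functional, on the original basis set, brings a barrier of 12.5 kcal/mol above the separated molecules, in electronic energy at PBE0-D3(BJ)/def2-SVP//B3LYP-D3(BJ)/def2-SVP in the gas phase.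

What separates the two sides of the step? The optimised structures have a -49.1 kcal/mol reaction energy between the separate, relaxed molecules of the two sides, in electronic energy at B3LYP-D3(BJ)/def2-SVP in the gas phase. The single point with the other basis set brings a -52.1 kcal/mol reaction energy between the separate, relaxed molecules of the two sides, in electronic energy at B3LYP-D3(BJ)/6-31G(d)//B3LYP-D3(BJ)/def2-SVP in the gas phase. The single point with the other functional brings a -57.6 kcal/mol reaction energy between the separate, relaxed molecules of the two sides, in electronic energy at PBE0-D3(BJ)/def2-SVP//B3LYP-D3(BJ)/def2-SVP in the gas phase.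

How large is each shift in the barrier? With B3LYP-D3(BJ)/def2-SVP as the reference, B3LYP-D3(BJ)/6-31G(d)//B3LYP-D3(BJ)/def2-SVP gives a barrier, counted from the separated molecules, that is 1.8 kcal/mol lower, in electronic energy in the gas phase. For the remaining single point, with B3LYP-D3(BJ)/def2-SVP as the reference, PBE0-D3(BJ)/def2-SVP//B3LYP-D3(BJ)/def2-SVP moves the barrier, counted from the separated molecules, by no more than 0.8 kcal/mol, in electronic energy in the gas phase: the two values count as about the same.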